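`C[O:2]/[C:5](C)=[C:3](/N)[C:1]#N`

Question: what does exchanging the methyl group on O2 for an amino group do to the barrier of this four-centre fragmentation, and to its transition state?

The two reactants are `C[O:2]/[C:5](C)=[C:3](/N)[C:1]#N` and `C/[C:5]([O:2]N)=[C:3](\N)[C:1]#N`. In each, C5 bears a methyl group and O2, C3 bears an amino group and the cyano carbon C1, and C5 and C3 are joined by a double bond. The varied group sits directly on O2, an atom that gives up one bond and takes on another. In the labelled reaction `C[O:2]/[C:5](C)=[C:3](/N)[C:1]#N>>C[O:2][C:1]#N.C[C:5]#[C:3]N`, O2-C1 forms, C3-C1 breaks and C5-O2 breaks, and the reacting atoms make up a ring of four atoms at the transition state. The fragments are an alkyne that keeps the amino group on C3 and a piece in which O2 is bonded to the cyano carbon.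

From the structures alone, the forecaster reasoned that a methyl group on oxygen would let the oxygen lone pair stabilise the reactant alkene, which should raise the climb. It thought that a nitrogen on oxygen would weaken that ground-state donation. The forecaster argued further that neighbouring lone pairs on nitrogen and oxygen should weaken the bond from C5 to oxygen, and that they should make the oxygen a readier nucleophile toward C1. It judged that the stability of the fragments would be felt only partly at the transition state.

For the energies, energies are given in electronic energy at ωB97M-V/def2-TZVP//B3LYP-D3(BJ)/def2-SVP in the gas phase, unless something else is named, and a barrier is counted from the minimum at the reactant end of the path. On the barriers of the pair: the blind forecast that the amino member would have the lower barrier does not hold: the barrier in electronic energy above the minimum at the reactant end of the path at ωB97M-V/def2-TZVP//B3LYP-D3(BJ)/def2-SVP in the gas phase for the methyl member, 84.5 kcal/mol, and that for the amino member, 84.3 kcal/mol, are about the same. Put as a difference, the barrier in electronic energy above the minimum at the reactant end of the path at ωB97M-V/def2-TZVP//B3LYP-D3(BJ)/def2-SVP in the gas phase of the amino member and that of the methyl member lie 0.2 kcal/mol apart, which counts as about the same.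

Next come the transition states. The varied group stands on O2, and the bond to ask about at the outset is C5-O2. The calculation gives this comparison: C5-O2 at the transition state of the amino member, 2.06 Å, is longer than that bond at the transition state of the methyl member, 2.01 Å. For the remaining quantities, the two members are about the same in the O2-C1 distance, the C3-C1 distance, the share of its change in bond order that O2-C1 has made, the share of its change in bond order that C3-C1 has made and the share of its change in bond order that C5-O2 has made, all at the transition state. On how far each bond has come, the bond orders are of Wiberg's kind, in the IAO basis, at B3LYP-D3(BJ)/def2-SVP. In the methyl member, O2-C1 is further along than C3-C1 at the transition state of the methyl member, and at the transition state of the methyl member, C3-C1 is less advanced than C5-O2. In the amino member, O2-C1 is further along than C3-C1 at the transition state of the amino member, and at the transition state of the amino member, C3-C1 is less advanced than C5-O2. As to position along the path, the transition state is central in both members. At the end of the step, the calculation finds that the reaction energy in electronic energy between the minima at the two ends of the path at ωB97M-V/def2-TZVP//B3LYP-D3(BJ)/def2-SVP in the gas phase for the amino member, 49.4 kcal/mol, is higher than that for the methyl member, 40.3 kcal/mol.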